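Here is today's case, and keep your eye on the labels: `[O:6]([C@@:2]1(O[C@H](C(=O)N[C@@H](C(C)(C)C)CO)[C@@H](O)[C@H:9]1O)CO)[C:7](C)=[O:5]>>[OH:5][C:7](=[O:6])C.OC[C:2]1O[C@H](C(N[C@H](CO)C(C)(C)C)=O)[C@H]([C:9]=1O)O`. The drawing shows a loss of acetic acid from an acetate.

What comes to mind if you see only these structures? The forecaster pictured one concerted event in which O5 would reach across to take H9 from C9 as O6-C2 broke and a double bond grew between C2 and C9, with C7-O5 going from double to single and C7-O6 from single to double. What should make that event easier? The forecaster argued that the ring oxygen on C2 should help. Its lone pair could stabilise the positive charge growing at C2 as O6-C2 stretched, and that help should lower the barrier. Is anything expected to push the other way? The hydroxymethyl group on C2 and the carboxamide on the ring should withdraw some electron density, and that withdrawal should offset the help a little. The hydroxyl group on C9 should favour the developing double bond. The forecaster reasoned that charge separation would be costly in the gas phase. It judged that the tight cyclic arrangement would bring only a small entropy gain. The forecaster concluded with one number for the barrier.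

And H9? The forecaster reasoned that cationic character at C2 would make C9-H9 quite acidic and the acetate oxygen quite basic. H9 should therefore be in flight between C9 and O5 at the saddle. It guessed a stretched C9-H9 bond and an O5-H9 distance slightly longer than that.

Now you can set the calculation beside all this. The source of both geometries and energies is OrbMol v2 (a neural network potential). The potential mimics ωB97M-V in def2-TZVPD. The electronic energies were corrected by a small network trained on like steps at the potential's target DFT level. The measure is gas-phase free energy (low modes treated after Grimme, at 298 K and 1 atm), from the minimum at the start of the path.

How high is the climb? The calculation arrives at a barrier of 32.2 kcal/mol. The blind guess of 35.0 kcal/mol for the barrier lay 2.8 kcal/mol too high. The balance of the whole step is an energy change of 4.0 kcal/mol between the path's two minima, where the products remain together as one complex. A single initial conformer lies behind the barrier.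

Before the geometry, read two things off the drawing. The ring of the reactant has five atoms, one of them an oxygen. In the product C2 and C9 are joined by a double bond, and O5 carries the former H9 in the acetic acid.

What happens to the bond that holds the acetate? The reactant has O6-C2 at 1.44 Å at the start of the path, and the saddle point shows O6-C2 measuring 2.59 Å at the transition state. Wiberg bond orders are those of GFN2-xTB. How far have the bonds changed at the saddle point? Around the acetate you find O6-C2 with a bond order of 0.03 at the transition state, C7-O6 with a bond order of 1.49 and C7-O5 with a bond order of 1.41. In the ring there is C2-C9 with a bond order of 1.22. For H9 there are C9-H9 with a bond order of 0.55 and O5-H9 with a bond order of 0.28.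

Where exactly is H9, then? On the carbon side, the reactant has C9-H9 measuring 1.09 Å at the path's start, and the saddle point has a C9-H9 length of 1.24 Å at the saddle. The guess of 1.30 Å for C9-H9 proved 0.06 Å too long. On the oxygen side, the product has an O5-H9 separation of 0.98 Å in the path's last minimum, and the saddle point has O5-H9 at 1.44 Å at the transition state. The forecast of 1.35 Å for O5-H9 came out 0.09 Å too short. A hydrogen bond that is not drawn joins the former H9 to a hydroxyl oxygen at the end. A hydrogen bond that is not drawn joins a hydroxyl hydrogen to O6 at all three points. The thermal terms were taken from the potential without the correction.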